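`COc1ccccc1[S@@:7]([CH2:1][CH:9]=[CH2:2])=[O:5]>>COc1ccccc1[S:7][O:5][CH2:2][CH:9]=[CH2:1]`

`COC(=O)c1ccc([S@:7]([CH2:1][CH:9]=[CH2:2])=[O:5])cc1>>COC(=O)c1ccc([S:7][O:5][CH2:2][CH:9]=[CH2:1])cc1`

The two reactions drawn here belong to one class: read from left to right, each is a [2,3]-sigmatropic rearrangement of an allylic sulfoxide or selenoxide (the Mislow-Evans type).

The single change between the two structures is the aryl group on S7: the 2-methoxyphenyl member carries a 2-methoxyphenyl ring there, the 4-(methoxycarbonyl)phenyl member a 4-(methoxycarbonyl)phenyl ring. Each molecule is an allyl aryl sulfoxide, in which S7 is bonded to the aryl ring, to O5 and to the methylene carbon C1 of an allyl chain; within that chain, C1 is joined to C9, and C9 is joined by a double bond to the terminal carbon C2. In both reactions the new bond C2-O5 forms and the bond C1-S7 breaks. In the same step, C2-C9 drops to a single bond, C9-C1 rises to a double bond, and S7-O5 drops to a single bond. The changed group stands directly on S7, an atom that loses a bond in this step, and the bonds of its ring are drawn alike on both sides of each reaction. Within the ring, the methoxy group of the 2-methoxyphenyl member occupies the carbon next to the one bonded to S7, whereas the methoxycarbonyl group of the 4-(methoxycarbonyl)phenyl member occupies the carbon across the ring from it. Each product is an allyl sulfenate ester: S7 keeps its aryl group and is singly bonded to O5, and O5 carries the allyl chain through C2, with C1 now the terminal alkene carbon.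

All barriers here come from one level, B3LYP-D3(BJ)/def2-SVP, in the gas phase; both members' barriers are counted from the reactant at its lowest located minimum; each structure is optimised at B3LYP-D3(BJ)/def2-SVP, and the harmonic frequencies are computed on it at the same level; at 1.0 kcal/mol or less a gap counts as too close to call; 298.15 K and 1 atm, ideal gas, are the conditions of the free energies.

The 2-methoxyphenyl member's barrier stands at 12.4 kcal/mol and the 4-(methoxycarbonyl)phenyl member's at 10.9 kcal/mol in electronic energy: the 4-(methoxycarbonyl)phenyl member has the lower one, by 1.5 kcal/mol.

In free energy, the 2-methoxyphenyl member has a barrier of 12.2 kcal/mol and the 4-(methoxycarbonyl)phenyl member one of 11.5 kcal/mol; at 0.7 kcal/mol apart the two are too close to call.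

The 2-methoxyphenyl member's barrier moves by -0.2 kcal/mol from electronic energy to free energy, the 4-(methoxycarbonyl)phenyl member's by +0.6 kcal/mol; the gap, the 4-(methoxycarbonyl)phenyl member's barrier less the 2-methoxyphenyl member's, goes from -1.5 kcal/mol to -0.7 kcal/mol: a move of 0.8 kcal/mol.

With 156 pairs of 125 reactions of this class counted, the median size of a barrier's move is 0.3 kcal/mol, that of a gap's move 0.4 kcal/mol; 0.9 kcal/mol or less holds for eight of ten gaps; 86 of the pairs have a gap that is called in electronic energy: in free energy the order is kept in 76 of these, turned round in none and too close to call in 10; the count holds this pair too.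

With a further pair of the class in view, what the gap is in electronic energy serves as the estimate in free energy, and 0.9 kcal/mol is what eight of ten keep within; against a gap's 0.4 kcal/mol, a barrier's own median move is 0.3 kcal/mol: no more; how true the harmonic treatment is lies outside these numbers.

The gap of this pair moves by 0.8 kcal/mol, which lies within the 0.9 kcal/mol of eight in ten; and the order that is called in electronic energy cannot be called in free energy.

How often such an estimate holds was counted on some computed cases of the class; for further cases it may hold less often.

Outside that comparison, on the same geometries, the more reliable ωB97M-V/def2-TZVP gives electronic barriers of 24.5 kcal/mol for the 2-methoxyphenyl member and 23.9 kcal/mol for the 4-(methoxycarbonyl)phenyl member.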